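What is bonded to what on each side of this step, and which groups sit at the atoms that react? Start from the drawing: `CCC(=O)[N-:4][N+:2](C)=[CH2:6].COC[C:3]#[CH:7]>>CCC(=O)[N:4]1[N:2](C)[CH2:6][C:3](COC)=[CH:7]1`. As drawn, from left to right, this step is a 1,3-dipolar cycloaddition of an azomethine imine to an alkyne.

The left side holds two molecules. In the azomethine imine `CCC(=O)[N-:4][N+:2](C)=[CH2:6]`, the reacting chain runs through C6, N2 and N4. N4 bears the formal negative charge and a propanoyl group, whose carbonyl carbon is bonded directly to it. N2 bears the formal positive charge and a methyl group. C6 is a methylene end, double-bonded to N2. The partner is the alkyne `COC[C:3]#[CH:7]`, with a triple bond between C3 and C7. C3 carries a methoxymethyl group, and C7 is the end of the chain, with one hydrogen.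

The right side holds one molecule, `CCC(=O)[N:4]1[N:2](C)[CH2:6][C:3](COC)=[CH:7]1`. This product is neutral and contains a five-membered ring. Two bonds are new: C6-C3 forms, joining the methylene end to the alkyne carbon with the methoxymethyl group, and N4-C7 forms, joining the nitrogen with the propanoyl group to the alkyne carbon with the hydrogen. No drawn bond breaks. C6-N2 drops to a single bond, and the triple bond C3-C7 is a double bond in the product.

The comparison is of electronic energies in the gas phase; each reaction energy is taken between the separate, relaxed molecules of the two sides; the geometries come from B3LYP-D3(BJ)/def2-SVP and stay the same at both levels. This step's reaction energy reads -62.1 kcal/mol at M06-2X/def2-TZVP and -65.3 kcal/mol at ωB97M-V/def2-TZVP: a shift of -3.2 kcal/mol. Among the 137 steps counted for this class, shifts run from -4.0 kcal/mol to -2.5 kcal/mol in eight cases of ten, with a median of -3.2 kcal/mol; among those counted, this step lies inside that span. As to a further step of the class, the estimate of the reaction energy at ωB97M-V/def2-TZVP is the value at M06-2X/def2-TZVP less 3.2 kcal/mol, usually to within 0.8 kcal/mol, that span's farthest reach from its median; the margin tells how well the one level can stand in for the other in this class, not how accurate either is. Worked on this step, -62.1 kcal/mol less 3.2 kcal/mol makes -65.3 kcal/mol: the value at ωB97M-V/def2-TZVP, to the tenth.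

How often such an estimate holds was counted on some computed cases of the class; for further cases it may hold less often.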